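In `C=CO[C@H:1]([CH:13]=[CH2:5])[O:10][c:3]1[cH:2][cH:12][cH:8][cH:9][cH:7]1>>C=CO/[CH:1]=[CH:13]/[CH2:5][C@H:2]1[C:3](=[O:10])[CH:7]=[CH:9][CH:8]=[CH:12]1`, C2-C5 forms and O10-C1 breaks. As drawn, from left to right, this step is a Claisen-type [3,3]-sigmatropic rearrangement of an allyl vinyl or allyl aryl ether, sulfide or amine.

Left side: one open-chain ether with two oxygens on the same carbon. C1 is a stereocentre and carries a hydrogen, a vinyloxy group, the vinyl group made of C13 and C5, and O10, which is bonded to C3 of an otherwise unsubstituted benzene ring. C5 is a methylene end. C2 is a ring carbon next to C3 and carries one hydrogen.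

Right side: again one molecule, a six-membered ring ketone with an open chain on it. C2-C5 is new and joins the methylene carbon C5 to C2, which now bears a hydrogen, C3, C12 and C5 and is the stereocentre of the product. O10-C1 is gone, and O10 ends as the carbonyl oxygen: C3-O10 rises to a double bond. In the chain, C13-C5 drops to a single bond and C1-C13 rises to a double bond, drawn trans, with the vinyloxy oxygen on C1 and C5 on C13 on opposite sides. In the ring, C2-C3 drops to a single bond, C12-C8 and C9-C7 rise to double bonds, and C8-C9 drops to a single bond.

One set of geometries, optimised at B3LYP-D3(BJ)/def2-SVP, serves both levels; each reaction energy is taken between the reactant and the product, each at its lowest located minimum; all energies are electronic energies in the gas phase. The reaction energy of this step is 14.7 kcal/mol at M06-2X/def2-TZVP, 12.0 kcal/mol at ωB97M-V/def2-TZVP, a shift of -2.7 kcal/mol. Among the 2,197 steps counted for this class, shifts run from -3.4 kcal/mol to -1.4 kcal/mol in eight cases of ten, with a median of -2.6 kcal/mol; this step, one of those counted, lies inside that span. On a further step of the class, the reaction energy at ωB97M-V/def2-TZVP is estimated as the one at M06-2X/def2-TZVP less 2.6 kcal/mol, give or take 1.2 kcal/mol, that span's farthest reach from its median; that margin is on the change of level alone. Worked on this step, 14.7 kcal/mol less 2.6 kcal/mol makes 12.1 kcal/mol; at ωB97M-V/def2-TZVP the calculation gives 12.0 kcal/mol, 0.1 kcal/mol away, inside the margin.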